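`CC(C)[C:1]([C:2](C)=[O:3])=[C:4]=[O:7].CO[C:10]#[CH:5]`

Which groups sit at the reacting atoms? C1 carries an isopropyl group and is joined to C2 and to the ketene carbon C4, which holds O7. C2 carries a methyl group and the carbonyl oxygen O3. In the alkyne, C10 carries the methoxy group and C5 carries a hydrogen. The reaction as drawn is `CC(C)[C:1]([C:2](C)=[O:3])=[C:4]=[O:7].CO[C:10]#[CH:5]>>CO[c:10]1[c:4](=[O:7])[c:1](C(C)C)[c:2](C)[o:3][cH:5]1`.

As drawn, from left to right, this step is a [4+2] cycloaddition of an alpha-oxoketene with an alkyne to a 4H-pyran-4-one.

Which bonds must form? Two do: O3-C5 and C4-C10.

What would one expect from these structures? The forecaster reasoned that C4 was strongly electrophilic and that O3 was the nucleophilic end. The forecaster reasoned that the methoxy group pushed electron density onto C5 and left C10 electrophilic. The forecaster concluded that this pairing joined the two electrophilic centres and the two nucleophilic centres, a polarity mismatch. The forecaster argued that the transition state could then draw on no charge-controlled approach. The forecaster expected the isopropyl group and the methyl group to add a little to the barrier. The forecaster expected a barrier above that of a matched cycloaddition. For the energy of the whole step, the forecaster reasoned that two pi bonds would give way to two new sigma bonds. The forecaster expected the conjugated ring of the product to add to the energy released.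

How high is the barrier? Unless something else is named, an energy here is an electronic energy at ωB97M-V/def2-TZVP on geometries from B3LYP-D3(BJ)/def2-SVP in the gas phase, and a barrier is counted from the separated molecules. The calculation places the saddle point at a barrier of 27.9 kcal/mol in electronic energy above the separated molecules at ωB97M-V/def2-TZVP//B3LYP-D3(BJ)/def2-SVP in the gas phase. The blind forecast of 25.0 kcal/mol for the barrier in electronic energy above the separated molecules at ωB97M-V/def2-TZVP//B3LYP-D3(BJ)/def2-SVP in the gas phase was 2.9 kcal/mol too low.

What does the kind of energy do to that figure? Zero-point energy comes first, with a barrier of 28.8 kcal/mol in electronic energy with zero-point energy above the separated molecules at ωB97M-V/def2-TZVP//B3LYP-D3(BJ)/def2-SVP in the gas phase. The enthalpy of activation is the difference in enthalpy between the saddle point and the separated molecules. Its value here is a barrier of 28.2 kcal/mol in enthalpy above the separated molecules at ωB97M-V/def2-TZVP//B3LYP-D3(BJ)/def2-SVP in the gas phase. Free energy brings a barrier of 41.2 kcal/mol in free energy (harmonic, 1 atm) above the separated molecules at ωB97M-V/def2-TZVP//B3LYP-D3(BJ)/def2-SVP in the gas phase. The treatment of the low modes then leads to a barrier of 42.0 kcal/mol in free energy (low modes after Grimme, 1 atm) above the separated molecules at ωB97M-V/def2-TZVP//B3LYP-D3(BJ)/def2-SVP in the gas phase. The standard state is the next choice, and it leads to a barrier of 39.4 kcal/mol in free energy (harmonic, 1 M) above the separated molecules at ωB97M-V/def2-TZVP//B3LYP-D3(BJ)/def2-SVP in the gas phase. Both choices made at once bring a barrier of 40.1 kcal/mol in free energy (low modes after Grimme, 1 M) above the separated molecules at ωB97M-V/def2-TZVP//B3LYP-D3(BJ)/def2-SVP in the gas phase.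

What do other levels make of the same geometries? Keeping the structures of the saddle point and of the minima on both sides as B3LYP-D3(BJ)/def2-SVP gave them, the barrier in electronic energy above the separated molecules in the gas phase is 21.0 kcal/mol at B3LYP-D3(BJ)/def2-SVP, 25.6 kcal/mol at ωB97X-D/def2-SVP, 29.7 kcal/mol at ωB97X-D/def2-TZVP and 27.9 kcal/mol at ωB97M-V/def2-TZVP. In electronic energy in the gas phase, the change from B3LYP-D3(BJ)/def2-SVP to ωB97X-D/def2-SVP//B3LYP-D3(BJ)/def2-SVP raises the barrier, counted from the separated molecules, by 4.6 kcal/mol. In electronic energy in the gas phase, the change from B3LYP-D3(BJ)/def2-SVP to ωB97X-D/def2-TZVP//B3LYP-D3(BJ)/def2-SVP raises the barrier, counted from the separated molecules, by 8.7 kcal/mol.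

What does a continuum solvent do? Going from the gas phase to a conductor-like polarizable continuum model of acetonitrile at B3LYP-D3(BJ)/def2-SVP, in electronic energy, raises the barrier, counted from the separated molecules, by 2.2 kcal/mol. Going from the gas phase to the SMD (solvation model based on density) continuum model of acetonitrile at B3LYP-D3(BJ)/def2-SVP, in electronic energy, raises the barrier, counted from the separated molecules, by 2.1 kcal/mol. Going from the gas phase to a conductor-like polarizable continuum model of toluene at B3LYP-D3(BJ)/def2-SVP, in electronic energy, raises the barrier, counted from the separated molecules, by 1.2 kcal/mol. Going from the gas phase to the SMD (solvation model based on density) continuum model of toluene at B3LYP-D3(BJ)/def2-SVP, in electronic energy, raises the barrier, counted from the separated molecules, by 1.3 kcal/mol.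

Where does the step lead? The step has a reaction energy of -57.5 kcal/mol in electronic energy between the minima at the two ends of the path at ωB97M-V/def2-TZVP//B3LYP-D3(BJ)/def2-SVP in the gas phase. It also has a reaction energy of -59.8 kcal/mol in electronic energy between the separate, relaxed molecules of the two sides at ωB97M-V/def2-TZVP//B3LYP-D3(BJ)/def2-SVP in the gas phase. The blind forecast of -62.0 kcal/mol for the reaction energy in electronic energy between the separate, relaxed molecules of the two sides at ωB97M-V/def2-TZVP//B3LYP-D3(BJ)/def2-SVP in the gas phase was 2.2 kcal/mol too low.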